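The forecaster could see the drawn structures and the list of bonds that change, and it knew what was being asked. It could see no number of the calculation: no energy, no distance, no charge. The reaction as drawn is `C[C:5]#[N+:9][S-:8].CO/[CH:3]=[CH:7]/C=O>>CO[C@H:3]1[S:8][N:9]=[C:5](C)[C@@H:7]1C=O`.

As drawn, from left to right, this step is a 1,3-dipolar cycloaddition of a nitrile sulfide to an alkene.

Partner A is `C[C:5]#[N+:9][S-:8]`, which bears C5, S8 and N9, and partner B is `CO/[CH:3]=[CH:7]/C=O`, which bears C3 and C7.

What can be read off these drawings? In partner A, C5 carries the methyl group and is triple-bonded to N9, and N9 carries S8. The formal charges are plus on N9 and minus on S8. In partner B, C3 carries the methoxy group, C7 carries the aldehyde group, and a double bond joins the two. Two bonds form, C5-C7 and S8-C3. C7-C3 drops to a single bond, and C5-N9 drops to a double bond. The drawn product holds a five-membered ring.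

How should the two partners line up, and how hard should the step be? The forecaster reasoned that the aldehyde group would draw density away from C7, which is probably mistaken, as the group draws π density mainly from the far carbon, C3. It expected the methoxy group to donate density into C3, which is probably also mistaken, as that density goes mainly to C7. The sulfur end should then pair with C3, and the electrophilic carbon C5 should pair with C7. The forecaster thought that this match in polarity should help the step, but that a push-pull alkene would be a less willing partner than a purely electron-poor one. It judged the height of the barrier from that balance.

What should the saddle point look like? The forecaster expected C5-C7 to be the tighter contact, with two small atoms and good overlap. It reasoned that S8-C3 should stay long, given the size of sulfur and the length of its bonds. The forecaster also expected an exothermic ring closure with a barrier of that kind to place the transition state early on the path.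

Now the height of the climb. The level is ωB97M-V/def2-TZVP//B3LYP-D3(BJ)/def2-SVP in the gas phase and the energies are given in electronic energy, unless something else is named; a barrier is counted from the separated molecules. The path runs in one stage. With the saddle point and the minima on both sides kept as optimised at B3LYP-D3(BJ)/def2-SVP, the barrier in electronic energy above the separated molecules in the gas phase comes to 2.5 kcal/mol at B3LYP-D3(BJ)/6-31G(d), 6.1 kcal/mol at M06-2X/6-31G(d), 3.3 kcal/mol at PBE0-D3(BJ)/def2-TZVP and 6.4 kcal/mol at ωB97M-V/def2-TZVP. The blind forecast of 13.0 kcal/mol for the barrier in electronic energy above the separated molecules at ωB97M-V/def2-TZVP//B3LYP-D3(BJ)/def2-SVP in the gas phase was 6.6 kcal/mol too high.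

And how far down does the path lead? Between the two sides of the drawn equation stands a reaction energy of -40.8 kcal/mol in electronic energy between the separate, relaxed molecules of the two sides at ωB97M-V/def2-TZVP//B3LYP-D3(BJ)/def2-SVP in the gas phase.

The next question is the geometry of the saddle point, beginning with the carbon-carbon contact. The optimised structure has a C5-C7 distance of 2.16 Å at the transition state. The forecast of 2.25 Å for C5-C7 was 0.09 Å too long, which counts as a hit.

The contact to sulfur comes next, and here the saddle point shows an S8-C3 distance of 2.69 Å. The forecast of 2.65 Å for S8-C3 was 0.04 Å too short, which counts as a hit.

For scale, the closed ring has a C5-C7 distance of 1.54 Å at the product end of the path and an S8-C3 distance of 1.88 Å.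

What does it cost to bring the two molecules into this geometry, and what comes back? The electronic distortion energy of partner A at B3LYP-D3(BJ)/def2-SVP in the gas phase, 18.1 kcal/mol, is larger than that of partner B, 9.7 kcal/mol. Set against that cost is an electronic interaction energy of -26.0 kcal/mol between the two distorted partners at the transition state at B3LYP-D3(BJ)/def2-SVP in the gas phase.

Does charge pass from one molecule to the other on the way up? Charges are IAO charges and bond orders are Wiberg bond orders in the IAO basis, at B3LYP-D3(BJ)/def2-SVP. In the calculation, the saddle point has a net charge of 0.00 e on partner A at the transition state and a net charge of 0.00 e on partner B at the transition state.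

That leaves the question of where on the path the saddle point stands. For the two new bonds, the bond order of C5-C7 at the transition state, 0.32, and that of S8-C3, 0.30, are about the same. The other two bonds on the list stand at a bond order of 2.19 for C5-N9 at the transition state and a bond order of 1.38 for C7-C3. Measured against the whole path, C5-C7 has made 33% of its change in bond order, and S8-C3 has made 31% of its change in bond order. The two forming bonds have made 32% of their change in bond order on average. The blind forecast that the transition state would be early holds: the transition state is early.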